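`C[C@@H:6](c1ncco1)[OH:4].CC(C)[CH:8]=[O:5]>>C[C:6](c1ncco1)=[O:4].CC(C)[CH2:8][OH:5]`

`C[C@H:6](c1ccoc1)[OH:4].CC(C)[CH:8]=[O:5]>>C[C:6](c1ccoc1)=[O:4].CC(C)[CH2:8][OH:5]`

The two reactions drawn here belong to one class: read from left to right, each is an uncatalysed transfer of two hydrogens from an alcohol to a carbonyl group.

What stays the same in both reactions is the reacting core. The oxazol-2-yl member and the 3-furyl member share one carbonyl partner, isobutyraldehyde, whose aldehyde carbon C8 carries an isopropyl group and is double-bonded to O5. Each member's alcohol is secondary: its carbinol carbon C6 bears a methyl group, the hydrogen H6, the hydroxyl oxygen O4 with its hydrogen H4, and a ring. Two bonds form, H6-C8 and H4-O5, and two break, H6-C6 and O4-H4. C6-O4 rises to a double bond, and C8-O5 drops to a single bond. The one group that is changed is the ring, and it sits directly on C6, an atom whose bond to H6 breaks. The oxazol-2-yl member carries there an oxazole ring joined through the carbon between its nitrogen and its oxygen; the 3-furyl member carries a furan ring joined through a carbon one atom removed from its oxygen. Both rings are five-membered. No bond of either ring forms or breaks as drawn. The products are a methyl ketone bearing the unchanged ring on C6 and, in both members, isobutanol, with the former H6 on C8 and the former H4 on O5.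

The zero of both barriers is the separated molecules; every barrier below is an electronic energy at B3LYP-D3(BJ)/def2-SVP; each structure is the one optimised in the gas phase, with the solvent model added by a single-point calculation; at 1.0 kcal/mol or less a gap counts as too close to call.

In the gas phase the calculation gives 18.5 kcal/mol for the oxazol-2-yl member and 16.4 kcal/mol for the 3-furyl member: the 3-furyl member has the lower barrier, by 2.1 kcal/mol.

In a conductor-like polarizable continuum model of acetonitrile the barrier is 19.5 kcal/mol for the oxazol-2-yl member and 18.3 kcal/mol for the 3-furyl member; the 3-furyl member's is the lower by 1.2 kcal/mol.

Set against the gas phase, the conductor-like model of acetonitrile moves the oxazol-2-yl member's barrier by +1.0 kcal/mol and the 3-furyl member's by +1.9 kcal/mol; with its sign, as the 3-furyl member's barrier less the oxazol-2-yl member's, the gap reads -2.1 kcal/mol and then -1.2 kcal/mol: a move of 0.9 kcal/mol.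

Across 250 counted pairs of 226 reactions in this class, a single barrier moves by a median of 2.4 kcal/mol, the gap of a pair by a median of 0.4 kcal/mol, signs left aside; eight of ten gaps stay within 0.9 kcal/mol; 136 of the pairs have a gap that is called in the gas phase: in the conductor-like model of acetonitrile the order is kept in 111 of these, turned round in none and too close to call in 25; this pair is one of those counted.

When a further pair of the class is taken up, the gap in the conductor-like model of acetonitrile is estimated as the gap in the gas phase, plus or minus 0.9 kcal/mol in eight cases of ten; against a gap's 0.4 kcal/mol, a barrier's own median move is 2.4 kcal/mol: twice as much or more; what is counted is what the change of medium does to a pair's gap, not the error of the continuum model.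

This pair's gap moves by 0.9 kcal/mol, within the allowance of 0.9 kcal/mol; the order of the two holds, with the 3-furyl member the lower in the gas phase as in the conductor-like model of acetonitrile.

How often such an estimate holds was counted on some computed cases of the class; for further cases it may hold less often.

Outside that comparison, on the same geometries, the more reliable ωB97M-V/def2-TZVP gives gas-phase barriers of 28.1 kcal/mol for the oxazol-2-yl member and 25.1 kcal/mol for the 3-furyl member.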